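The two starting molecules are `Cl[C:6]1=[CH:7]C[CH:8]=[CH:4]1` and `N#C[CH:3]=[CH2:1]`. In the five-membered ring the chlorine sits on C6, an inner carbon of the four-carbon chain C7, C6, C4, C8. C7 is the end next to the chlorine-bearing carbon, and C8 is the end next to C4, which carries only hydrogen. In the other molecule the cyano group stands on C3, and C1 is a bare methylene end.

Which bonds can be made? In every case both ends of the chain join the two alkene carbons, C6-C4 rises to a double bond while C7-C6, C8-C4 and C3-C1 drop to single bonds, and a bicyclic product results. On the two para paths C7-C1 forms and C8-C3 forms. On the two meta paths C7-C3 forms and C8-C1 forms, so the cyano-bearing carbon ends up next to the carbon that neighbours the chlorine. Each pairing comes in an endo and an exo version, which gives four paths: endo para to `N#C[C@H]1C[C@@H]2C[C@H]1C=C2Cl`, exo para to `N#C[C@H]1C[C@H]2C[C@@H]1C=C2Cl`, exo meta to `N#C[C@@H]1C[C@H]2C=C(Cl)[C@@H]1C2` and endo meta to `N#C[C@H]1C[C@H]2C=C(Cl)[C@@H]1C2`. At each transition state the reacting atoms form a ring of six atoms.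

What would one expect from the structures alone? The forecaster mistakenly reasoned that the chlorine, as a lone-pair donor, should enlarge the orbital coefficient at the remote end C8, whereas such a donor on C6 enlarges the HOMO coefficient at the near end C7. It reasoned that the cyano group polarises the alkene, and that the best orbital match would join C3 to C8 and C1 to C7. The meta pairing was expected to have the poorer overlap, and the forecaster thought that it would also bring the cyano group uncomfortably near the chlorine. Both meta barriers should therefore lie above both para barriers. Within each pair the forecaster expected that the endo approach would gain a small extra stabilisation from the cyano group lying over the chain, and that this gap would be smaller than the one between the pairings.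

A word on the energies: what follows is electronic energy at ωB97M-V/def2-TZVP on geometries from B3LYP-D3(BJ)/def2-SVP in the gas phase wherever nothing else is named, with each barrier counted from the separated molecules. On the order of the four barriers, the blind forecast that the barriers would rise in the order the endo para path, the exo para path, the endo meta path and the exo meta path does not hold: in rising order of the barrier in electronic energy above the separated molecules at ωB97M-V/def2-TZVP//B3LYP-D3(BJ)/def2-SVP in the gas phase: the exo para path, 13.4 kcal/mol, and the endo para path, 13.9 kcal/mol, and the exo meta path, 14.2 kcal/mol, about the same; the endo meta path, 15.7 kcal/mol.

How wide is the spread? The four paths span a range of 2.3 kcal/mol between the lowest and the highest value of the barrier in electronic energy above the separated molecules at ωB97M-V/def2-TZVP//B3LYP-D3(BJ)/def2-SVP in the gas phase in the series. For the two para paths, the barrier in electronic energy above the separated molecules at ωB97M-V/def2-TZVP//B3LYP-D3(BJ)/def2-SVP in the gas phase of the exo para path and that of the endo para path lie 0.5 kcal/mol apart, which counts as about the same. Between the two exo paths, the barrier in electronic energy above the separated molecules at ωB97M-V/def2-TZVP//B3LYP-D3(BJ)/def2-SVP in the gas phase of the exo meta path and that of the exo para path lie 0.8 kcal/mol apart, which counts as about the same.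

How far have the new bonds come at the saddle points? For this question the bond orders are of Wiberg's kind, in the IAO basis, at B3LYP-D3(BJ)/def2-SVP. In the calculation the transition state is early in all four paths. On the endo para path C7-C1 has covered 47% of the way to its product bond order at the transition state of the endo para path, while C8-C3 has covered 28% of the way to its product bond order. The exo para path is described by two like figures: C7-C1 has covered 47% of the way to its product bond order at the transition state of the exo para path, and C8-C3 has covered 28% of the way to its product bond order. For exo meta, C7-C3 has covered 32% of the way to its product bond order at the transition state of the exo meta path and C8-C1 has covered 44% of the way to its product bond order. For endo meta, C7-C3 has covered 32% of the way to its product bond order at the transition state of the endo meta path and C8-C1 has covered 45% of the way to its product bond order.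

How evenly do the two bonds of each path develop? The four paths line up in rising order of the synchronicity at the transition state: the endo para path, 0.74, and the exo para path, 0.75, about the same; the endo meta path, 0.83, and the exo meta path, 0.84, about the same.

What of the two para paths, then? By the computed barriers, the exo para path and the endo para path lie too close to name a winner.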